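`N#C[C:5]#[N+:2][O-:3].CCS(=O)(=O)[C:8]#[N:9]`

The bonds of this step change in a ring of five atoms: C5, N2 and O3 of one molecule, C8 and N9 of the other. In `N#C[C:5]#[N+:2][O-:3]` C5 is triply bonded to N2, N2 is bonded to O3, and a cyano group stands on C5; N2 bears a formal positive charge and O3 a formal negative one. In `CCS(=O)(=O)[C:8]#[N:9]` an ethylsulfonyl group stands on C8, which is triply bonded to N9. Two bonds form, C5-N9 and O3-C8, closing the ring of `CCS(=O)(=O)c1nc(C#N)no1`.

The second member of the pair keeps the sulfonyl partner and carries an ethyl group on C5 in place of the cyano group: `CC[C:5]#[N+:2][O-:3]`. The varied group thus stands directly on an atom where a new bond forms, and O3-C8 forms two atoms along the chain. What does this one exchange do to the barrier? And what differs between the two transition states?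

Energies are given in electronic energy at ωB97M-V/def2-TZVP//B3LYP-D3(BJ)/def2-SVP in the gas phase and a barrier is counted from the separated molecules, unless something else is named. In the calculation, going from the cyano member to the ethyl member lowers the barrier in electronic energy above the separated molecules at ωB97M-V/def2-TZVP//B3LYP-D3(BJ)/def2-SVP in the gas phase by 5.8 kcal/mol, from 13.7 kcal/mol to 7.9 kcal/mol. Beside this stands a second comparison of the two barriers: the barrier in electronic energy above the separated molecules at B3LYP-D3(BJ)/def2-SVP in the gas phase for the cyano member, 10.5 kcal/mol, is higher than that for the ethyl member, 3.5 kcal/mol.

By bond order is meant the Wiberg bond order in the IAO basis, by charge the IAO charge, at B3LYP-D3(BJ)/def2-SVP. Where on the path does each transition state stand? The transition state is early in both members. The group stands on C5. How far has C5-N9 come in each member, and how far O3-C8? The two members are about the same in the share of its change in bond order that C5-N9 has made, the share of its change in bond order that O3-C8 has made and the charge on C8, all at the transition state. C5-N9 and O3-C8 are about equally far along at the transition state of the ethyl member.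

The charges on the reacting atoms come next, beginning at C5, the atom that carries the varied group: the charge on C5 at the transition state of the cyano member, 0.09 e, is more negative than that at the transition state of the ethyl member, 0.14 e. At N9, the other end of that new bond, the charge on N9 at the transition state of the ethyl member, -0.23 e, is more negative than that at the transition state of the cyano member, -0.18 e.

Where does each step end? The reaction energy in electronic energy between the separate, relaxed molecules of the two sides at ωB97M-V/def2-TZVP//B3LYP-D3(BJ)/def2-SVP in the gas phase for the ethyl member, -62.8 kcal/mol, is lower than that for the cyano member, -59.3 kcal/mol.

One reacting atom remains. At O3, one end of the new bond to C8, the charge on O3 at the transition state of the cyano member, -0.30 e, is more positive than that at the transition state of the ethyl member, -0.37 e. Does the charge on O3 go along with the barrier in this pair?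

In this pair the lower barrier in electronic energy above the separated molecules at ωB97M-V/def2-TZVP//B3LYP-D3(BJ)/def2-SVP in the gas phase goes with the more negative charge on O3 at the transition state.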